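`CCC[C:1](CCC)=[O+:9][O-:4].[OH2:5]`

Two unbranched propyl chains sit on C1 in the step `CCC[C:1](CCC)=[O+:9][O-:4].[OH2:5]>>CCC[C:1](CCC)([O:9][OH:4])[OH:5]`, each joined to it through a methylene carbon. The third neighbour of C1 is O9, held by a double bond; O9 carries a formal positive charge and is bonded to O4, which carries a formal negative charge. The second reactant is water, with O5 as its oxygen and H5 as one of its two hydrogens.

As drawn, from left to right, this step is an addition of the O-H bond of a single water or alcohol molecule across a carbonyl oxide, computed in the gas phase.

What is the molecule on the right? It is one neutral species, `CCC[C:1]([OH:5])(CCC)[O:9][OH:4]`, in which C1 carries four single bonds: to the two propyl chains, to the hydroxyl oxygen O5 and to O9. O9 is bonded to O4, and O4 to the former H5, a chain of two oxygens capped by hydrogen. Neither oxygen of that chain has a formal charge.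

Which bonds are new, and which are gone? C1-O5 forms, joining the water oxygen to the carbon of the carbonyl oxide. O4-H5 forms at the negatively charged end of the reactant. O5-H5 breaks, so H5 passes from O5 to O4.

What becomes of the double bond? C1-O9 drops to a single bond.

Electronic energies in the gas phase are used throughout; both levels are run on one set of geometries, from B3LYP-D3(BJ)/def2-SVP; by reaction energy is meant the difference between the separate, relaxed molecules of the two sides. This step's reaction energy is -39.1 kcal/mol at B3LYP/def2-SVP and -43.7 kcal/mol at B3LYP-D3(BJ)/def2-SVP; that is a shift of -4.6 kcal/mol. Over 95 counted steps of this class, the same change of level shifts the reaction energy by -4.5 kcal/mol in the median, by -6.9 kcal/mol to -2.8 kcal/mol in eight of ten; this step is among those counted and lies inside that span. On a further step of the class, the reaction energy at B3LYP-D3(BJ)/def2-SVP is estimated as the one at B3LYP/def2-SVP less 4.5 kcal/mol, give or take 2.4 kcal/mol, that span's farthest reach from its median; what the margin covers is the shift's spread among the counted steps, not the error of either level. Applied to this step, the rule turns -39.1 kcal/mol into -43.6 kcal/mol (less 4.5 kcal/mol); at B3LYP-D3(BJ)/def2-SVP the calculation gives -43.7 kcal/mol; the difference, 0.1 kcal/mol, is inside the margin.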